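Which groups sit on or next to the reacting atoms in `O=C[C:6]1=[C:2](c2ccccc2)[C@@H:7]2CC[C@H:1]1[C:5]2=[O:9]>>O=C[C:6]1=[CH:1]CC[CH:7]=[C:2]1c1ccccc1.[C-:5]#[O+:9]`? C6 carries a formyl group and C2 carries a phenyl group, and these two atoms are the ends of the ring double bond of the ketone `O=C[C:6]1=[C:2](c2ccccc2)[C@@H:7]2CC[C@H:1]1[C:5]2=[O:9]`. C1 and C7 are the two bridgeheads: each bears one hydrogen, and each is bonded to the carbonyl carbon C5. C1 has C6 as a neighbour, and C7 has C2. C5 bears O9 and no hydrogen, and C2 and C6 carry no hydrogen on either side of the arrow.

The step drawn here, read from left to right, is a cheletropic loss of carbon monoxide from a cyclic ketone to a diene.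

What is the skeleton of the ketone? Three bridges join C1 and C7: the carbon C5 alone, the pair C6 and C2, and a chain of two methylene groups. C1, C6, C2, C7 and the two methylene groups make a ring of six carbons, and C5 spans that ring between C1 and C7. C5 belongs to two rings of five carbons, one through C6 and C2, the other through the methylene groups.

Which bonds break? Two of them: C7-C5 breaks and C1-C5 breaks. Both run from the carbon C5, and no bond forms between atoms that were apart. C5 leaves with O9 as carbon monoxide `[C-:5]#[O+:9]`, drawn with a formal minus charge on carbon and a formal plus charge on oxygen. C5-O9 rises to a triple bond.

What becomes of the ring of six carbons? It stays, as the diene `O=C[C:6]1=[CH:1]CC[CH:7]=[C:2]1c1ccccc1`. C7-C2 rises to a double bond. C6-C1 rises to a double bond. C2-C6 drops to a single bond. C1 and C7 each keep their hydrogen; they are stereocentres as drawn in the ketone, and in the diene neither is. The two methylene groups link C1 and C7 on both sides of the arrow.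

Where do the groups end up? The formyl group stays on C6 and the phenyl group stays on C2, and both carry over unchanged. In the diene these two groups stand on its two inner carbons, the atoms joined by C2-C6.

How far a bond has come means the share that it has made of its change in Wiberg bond order between the path's two ends; energies are electronic, at B3LYP-D3(BJ)/def2-SVP, in the gas phase, counted from the minimum at the reactant end of the path. The step has a barrier of 35.4 kcal/mol and a reaction energy of +10.9 kcal/mol. At the saddle point C7-C5 measures 2.24 Å (bond order 0.31) and C1-C5 measures 2.03 Å (bond order 0.44).

On the mean the two breaking bonds have come 59% of their way at the saddle point; the 333 steps of its class computed alike show a median of 58%, eight of ten between 56% and 60%: this step lies at the upper edge of that span, within a point of its end. These steps split at their median reaction energy, +28.4 kcal/mol: the less uphill half has its saddle points at a median of 57%, the other half at 58%: within a point of each other: in this class the two halves do not part; this step is of the less uphill half. Beside two other classes computed alike, from the most downhill on, each with its median reaction energy and the median of how far the bonds have come at its saddle points: a diimide reduction of an alkene, 222 steps: -71.4 kcal/mol, 21%; a rearrangement of an isocyanide to a nitrile, 195 steps: -19.3 kcal/mol, 61%; this step's class, 333 steps: +28.4 kcal/mol, 58%. On a next step of this step's class allow for 2 points to either side of the class's median: eight of ten or more of its steps lie within that.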